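Start with what is drawn. The reactant `CNC(=O)[CH:1]1[CH:9]=[CH:3][CH:4]=[CH:5]1` is a five-membered carbon ring with two ring double bonds and one saturated carbon, C1. That carbon bears H1 and an N-methyl amide group, attached through the carbonyl carbon. Its ring neighbours are C9 and C5, each an end of the diene. In the product `CNC(=O)[C:1]1=[CH:9][CH:3]=[CH:4][CH2:5]1` the hydrogen sits on C5. H1-C1 breaks and H1-C5 forms. C1-C9 rises to a double bond while C9-C3 drops to a single bond. C3-C4 rises to a double bond while C4-C5 drops to a single bond. The amide carbon is now attached to a ring double bond.

From the structures one would expect an easy hydrogen shift. The forecaster reasoned that the ring keeps C1 and C5 close enough for the hydrogen to bridge them in a compact arrangement. It reasoned that C1 is already turning trigonal at the saddle point, so that the amide should begin to conjugate and ease the climb. For the energy balance, the forecaster argued that the amide has no conjugation with the ring in the reactant and should gain it in the product. It judged that an amide should give a moderate gain.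

Now the numbers, with the convention up front: barriers are counted from the reactant at its lowest located minimum; unless something else is named they are given in electronic energy, in the gas phase, at ωB97M-V/def2-TZVP//B3LYP-D3(BJ)/def2-SVP. For the saddle point with the amide carbonyl group s-trans to the forming double bond beside it, the calculation finds a 23.6 kcal/mol barrier in electronic energy above the reactant at its lowest located minimum at ωB97M-V/def2-TZVP//B3LYP-D3(BJ)/def2-SVP in the gas phase. On the height of the climb: the blind forecast of 24.0 kcal/mol for the barrier in electronic energy above the reactant at its lowest located minimum at ωB97M-V/def2-TZVP//B3LYP-D3(BJ)/def2-SVP in the gas phase lies 0.4 kcal/mol over the calculated value and counts as a hit. The blind forecast of -4.0 kcal/mol for the reaction energy in electronic energy between the separate, relaxed molecules of the two sides at ωB97M-V/def2-TZVP//B3LYP-D3(BJ)/def2-SVP in the gas phase lies 0.7 kcal/mol under the calculated value and counts as a hit.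

That figure is one of several that belong to the same saddle point. Counting from the other starting point leaves a 23.6 kcal/mol barrier in electronic energy above the minimum at the reactant end of the path at ωB97M-V/def2-TZVP//B3LYP-D3(BJ)/def2-SVP in the gas phase. Changing the kind of energy comes next: going from electronic energy to electronic energy with zero-point energy at B3LYP-D3(BJ)/def2-SVP in the gas phase lowers the barrier, counted from the reactant at its lowest located minimum, by 2.3 kcal/mol. The result is a 21.4 kcal/mol barrier in electronic energy with zero-point energy above the reactant at its lowest located minimum at ωB97M-V/def2-TZVP//B3LYP-D3(BJ)/def2-SVP in the gas phase. The thermal terms then lead to a 21.2 kcal/mol barrier in enthalpy above the reactant at its lowest located minimum at ωB97M-V/def2-TZVP//B3LYP-D3(BJ)/def2-SVP in the gas phase. With the entropy included, the molecule faces a 21.9 kcal/mol barrier in free energy (harmonic, 1 atm) above the reactant at its lowest located minimum at ωB97M-V/def2-TZVP//B3LYP-D3(BJ)/def2-SVP in the gas phase.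

The treatment of low modes after Grimme places each vibration's entropy between that of a harmonic oscillator and that of a free rotor, closer to the rotor the softer the vibration is, while zero-point energy and enthalpy stay harmonic. With that treatment the step has a 21.6 kcal/mol barrier in free energy (low modes after Grimme, 1 atm) above the reactant at its lowest located minimum at ωB97M-V/def2-TZVP//B3LYP-D3(BJ)/def2-SVP in the gas phase. At the other standard state it has a 21.6 kcal/mol barrier in free energy (low modes after Grimme, 1 M) above the reactant at its lowest located minimum at ωB97M-V/def2-TZVP//B3LYP-D3(BJ)/def2-SVP in the gas phase.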